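Drawn as `C[Si](C)(C)C[n:9]1[n:3][c:4](C)[o:8][c:1]1=O`, the ring bears a (trimethylsilyl)methyl group on N9 and a methyl group on C4, with a carbonyl oxygen on C1 and with O8 linking C1 to C4. The second member, `C[c:4]1[n:3][n:9](-c2cc(F)cc(F)c2)[c:1](=O)[o:8]1`, has a 3,5-difluorophenyl group on N9 and is otherwise the same. The reaction, written for the (trimethylsilyl)methyl member, is `C[Si](C)(C)C[n:9]1[n:3][c:4](C)[o:8][c:1]1=O>>C[Si](C)(C)C[N-:9][N+:3]#[C:4]C.O=[C:1]=[O:8]`. In both members C4-O8 breaks and N9-C1 breaks, leaving carbon dioxide and a chain of C4, N3 and N9 with a positive formal charge on N3 and a negative one on N9. The one change therefore sits directly on N9, an atom of the breaking bond N9-C1.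

The forecaster reasoned that N9 would take up negative charge as N9-C1 stretched. A 3,5-difluorophenyl group should spread that charge over its ring, and its two fluorine atoms should pull electron density away from N9. The (trimethylsilyl)methyl group should push charge onto N9 and offer only weak relief through silicon. The forecaster expected the 3,5-difluorophenyl member to have the lower barrier and expected a clear gap between the two members.

In what follows, barriers are counted from the reactant at its lowest located minimum; unless something else is named they are given in electronic energy, in the gas phase, at ωB97M-V/def2-TZVP//B3LYP-D3(BJ)/def2-SVP. The blind forecast that the 3,5-difluorophenyl member would have the lower barrier holds: the barrier in electronic energy above the reactant at its lowest located minimum at ωB97M-V/def2-TZVP//B3LYP-D3(BJ)/def2-SVP in the gas phase for the (trimethylsilyl)methyl member, 60.7 kcal/mol, is higher than that for the 3,5-difluorophenyl member, 59.1 kcal/mol. On the size of the separation, the blind forecast of 4.0 kcal/mol for the gap by which the 3,5-difluorophenyl member would lie below the other, both barriers taken in electronic energy above the reactant at its lowest located minimum at ωB97M-V/def2-TZVP//B3LYP-D3(BJ)/def2-SVP in the gas phase, came out 2.4 kcal/mol too large. In the calculation, the barrier in electronic energy above the reactant at its lowest located minimum at ωB97M-V/def2-TZVP//B3LYP-D3(BJ)/def2-SVP in the gas phase of the 3,5-difluorophenyl member lies 1.6 kcal/mol below that of the (trimethylsilyl)methyl member. The barrier in electronic energy above the reactant at its lowest located minimum at B3LYP-D3(BJ)/def2-SVP in the gas phase for the (trimethylsilyl)methyl member, 55.0 kcal/mol, is higher than that for the 3,5-difluorophenyl member, 53.6 kcal/mol.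

The transition states come next. For these structures, bond orders are Wiberg bond orders in the IAO basis, at B3LYP-D3(BJ)/def2-SVP. The bond to ask about now is N9-C1, the one that ends on the varied nitrogen. N9-C1 at the transition state of the (trimethylsilyl)methyl member, 1.66 Å, is shorter than that bond at the transition state of the 3,5-difluorophenyl member, 1.78 Å, and the share of its change in bond order that N9-C1 has made at the transition state of the (trimethylsilyl)methyl member, 48%, is smaller than that at the transition state of the 3,5-difluorophenyl member, 55%. Then comes C4-O8, the bond between the ring oxygen and the carbon bearing the methyl group. C4-O8 at the transition state of the (trimethylsilyl)methyl member, 2.48 Å, is longer than that bond at the transition state of the 3,5-difluorophenyl member, 2.27 Å, while the share of its change in bond order that C4-O8 has made at the transition state of the (trimethylsilyl)methyl member, 90%, and that at the transition state of the 3,5-difluorophenyl member, 85%, are about the same. Within each member, C4-O8 is further along than N9-C1 at the transition state of the (trimethylsilyl)methyl member, and at the transition state of the 3,5-difluorophenyl member, C4-O8 is further along than N9-C1. The transition state is late in both members.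

The step ends in carbon dioxide and `CC#[N+][N-]C[Si](C)(C)C` for one member, `CC#[N+][N-]c1cc(F)cc(F)c1` for the other. Here the reaction energy in electronic energy between the separate, relaxed molecules of the two sides at ωB97M-V/def2-TZVP//B3LYP-D3(BJ)/def2-SVP in the gas phase for the (trimethylsilyl)methyl member, 54.5 kcal/mol, is higher than that for the 3,5-difluorophenyl member, 47.5 kcal/mol.

Does the N9-C1 distance at the transition state go along with the barrier in this pair?

In this pair the lower barrier in electronic energy above the reactant at its lowest located minimum at ωB97M-V/def2-TZVP//B3LYP-D3(BJ)/def2-SVP in the gas phase goes with the longer N9-C1 distance at the transition state.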